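`CC[C:4]#[C:2][C:5](C)(C)[O:7][S:6]C`

A: The bond to make is C4-S6 and the bond to break is C5-O7, in `CC[C:4]#[C:2][C:5](C)(C)[O:7][S:6]C>>CC[C:4](=[C:2]=[C:5](C)C)[S@:6](C)=[O:7]`.

B: What else differs between the two sides as drawn?

A: C2-C5 rises to a double bond and O7-S6 rises to a double bond. C4-C2 is a triple bond on the left and a double bond on the right. C2 stands between C4 and C5 on both sides. C4 carries an ethyl group, C5 carries two methyl groups, and S6 carries a methyl group.

B: What shape do the reacting atoms take at the transition state?

A: They form a ring of five atoms: C4, C2, C5, O7 and S6.

A: As drawn, from left to right, this step is a [2,3]-sigmatropic rearrangement of a propargylic sulfenate to an allenyl sulfoxide.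

B: So one saddle point joins the two structures. How high is it? From where do we count? Does the number move if the level of theory changes on the same geometries? Does a continuum medium move it?

A: Let us fix the terms for the count. Unless something else is named, an energy here is an electronic energy at ωB97M-V/def2-TZVP on geometries from B3LYP-D3(BJ)/def2-SVP in the gas phase and a barrier is counted from the reactant at its lowest located minimum. On those terms, the step has a 22.0 kcal/mol barrier at ωB97M-V/def2-TZVP//B3LYP-D3(BJ)/def2-SVP in the gas phase, in electronic energy, above the reactant at its lowest located minimum.

B: The path also has a minimum of its own at the reactant end. What does a count from that point give?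

A: Counted that way, the step has a 21.9 kcal/mol barrier at ωB97M-V/def2-TZVP//B3LYP-D3(BJ)/def2-SVP in the gas phase, in electronic energy, above the minimum at the reactant end of the path.

B: Now keep the structures and change the level. What comes out?

A: Keeping the structures of the saddle point and of the minima on both sides as B3LYP-D3(BJ)/def2-SVP gave them, the barrier in electronic energy above the reactant at its lowest located minimum in the gas phase is 19.2 kcal/mol at B3LYP-D3(BJ)/def2-SVP, 13.7 kcal/mol at B3LYP-D3(BJ)/def2-TZVP, 24.0 kcal/mol at M06-2X/def2-TZVP, 15.5 kcal/mol at PBE0-D3(BJ)/def2-TZVP and 22.0 kcal/mol at ωB97M-V/def2-TZVP.

B: How does each of those stand against the level that produced the geometries?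

A: Set against B3LYP-D3(BJ)/def2-SVP, B3LYP-D3(BJ)/def2-TZVP//B3LYP-D3(BJ)/def2-SVP lowers the barrier, counted from the reactant at its lowest located minimum, by 5.5 kcal/mol; both barriers are in electronic energy in the gas phase.

B: And the other two?

A: Set against B3LYP-D3(BJ)/def2-SVP, PBE0-D3(BJ)/def2-TZVP//B3LYP-D3(BJ)/def2-SVP lowers the barrier, counted from the reactant at its lowest located minimum, by 3.7 kcal/mol; both barriers are in electronic energy in the gas phase. Then, set against B3LYP-D3(BJ)/def2-SVP, M06-2X/def2-TZVP//B3LYP-D3(BJ)/def2-SVP raises the barrier, counted from the reactant at its lowest located minimum, by 4.8 kcal/mol; both barriers are in electronic energy in the gas phase.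

B: Now the continuum media. What happens to the barrier in the polar one?

A: Going from the gas phase to a conductor-like polarizable continuum model of acetonitrile at B3LYP-D3(BJ)/def2-SVP, in electronic energy, moves the barrier, counted from the reactant at its lowest located minimum, by 0.4 kcal/mol: the two values count as about the same. A second model of that medium comes next: going from the gas phase to the SMD (solvation model based on density) continuum model of acetonitrile at B3LYP-D3(BJ)/def2-SVP, in electronic energy, moves the barrier, counted from the reactant at its lowest located minimum, by 0.1 kcal/mol: the two values count as about the same.

B: And in the other medium?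

A: Going from the gas phase to a conductor-like polarizable continuum model of toluene at B3LYP-D3(BJ)/def2-SVP, in electronic energy, moves the barrier, counted from the reactant at its lowest located minimum, by 0.2 kcal/mol: the two values count as about the same. Its second model comes next: going from the gas phase to the SMD (solvation model based on density) continuum model of toluene at B3LYP-D3(BJ)/def2-SVP, in electronic energy, moves the barrier, counted from the reactant at its lowest located minimum, by 0.1 kcal/mol: the two values count as about the same.

B: Where does the step lead, then?

A: The step has a reaction energy of 7.9 kcal/mol at B3LYP-D3(BJ)/def2-SVP in the gas phase, in electronic energy, between the minima at the two ends of the path. It has a reaction energy of 0.4 kcal/mol at ωB97M-V/def2-TZVP//B3LYP-D3(BJ)/def2-SVP in the gas phase, in electronic energy, between the minima at the two ends of the path.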